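`COC(OC)/[C:7](=[CH:6]/[O:8][C:1](C)=O)[C:2](C)=[O:5]>>COC(OC)/[C:7]([CH:6]=[O:8])=[C:2](\C)[O:5][C:1](C)=O`

`C[Si](C)(C)O/[C:7](=[CH:6]/[O:8][C:1](C)=O)[C:2](C)=[O:5]>>C[Si](C)(C)O/[C:7]([CH:6]=[O:8])=[C:2](\C)[O:5][C:1](C)=O`

Each of the two reactions drawn here, read from left to right, is a 1,5-shift of an acyl group between the two oxygens of an enol ester of a 1,3-dicarbonyl compound.

What stays the same in the dimethoxymethyl member and the trimethylsiloxy member is the working part: an acetyl group, with C1 as its carbonyl carbon, and the five-atom chain O8, C6, C7, C2, O5 that it crosses. Each starting material is a methyl ketone, with C2 as the ketone carbon and O5 as its oxygen. C2 is attached to C7, and C7 is double-bonded to C6, a carbon with one hydrogen that carries the acetylated oxygen O8. In both reactions O5-C1 forms and O8-C1 breaks. C6-O8 rises to a double bond, C2-C7 rises to a double bond, O5-C2 drops to a single bond and C7-C6 drops to a single bond. The one change sits on C7, the middle atom of the chain: the dimethoxymethyl member has a carbon there bearing two methoxy groups and one hydrogen, and the trimethylsiloxy member has an oxygen bearing a silicon with three methyl groups. C7 is bonded to C2 and C6, and the group stays on C7 from start to end. Each product is an aldehyde, with C6 as the aldehyde carbon and O8 as its oxygen, and also an enol acetate, with the acetyl group now on O5 and the methyl group still on C2.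

The numbers compared are electronic energies in the gas phase; the energies at both levels rest on the geometries optimised at B3LYP-D3(BJ)/def2-SVP; the zero of both barriers is the reactant at its lowest located minimum; two barriers that lie 1.0 kcal/mol or less apart count as too close to call.

The dimethoxymethyl member comes to a barrier of 18.0 kcal/mol at M06-2X/def2-TZVP, the trimethylsiloxy member to one of 21.8 kcal/mol; the gap is 3.8 kcal/mol, and the lower barrier is the dimethoxymethyl member's.

At ωB97M-V/def2-TZVP one finds a barrier of 15.6 kcal/mol for the dimethoxymethyl member and of 19.3 kcal/mol for the trimethylsiloxy member, a gap of 3.7 kcal/mol with the dimethoxymethyl member as the lower.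

The barriers move by -2.4 kcal/mol for the dimethoxymethyl member and by -2.5 kcal/mol for the trimethylsiloxy member between M06-2X/def2-TZVP and ωB97M-V/def2-TZVP; the gap between the two, counted as the trimethylsiloxy member's barrier less the dimethoxymethyl member's, changes from +3.8 kcal/mol to +3.7 kcal/mol, by 0.1 kcal/mol.

For the 311 pairs counted in this class, which 235 reactions make up, the sizes of the moves have these medians: 2.3 kcal/mol for a barrier, 0.2 kcal/mol for a gap; for eight of ten gaps the move is 0.4 kcal/mol or less; the order that is called at M06-2X/def2-TZVP, in 170 pairs, stands at ωB97M-V/def2-TZVP in 158, is turned round in none and is too close to call in 12; this pair is among those counted.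

If a further pair of this class is in question, the gap at ωB97M-V/def2-TZVP is estimated as the gap at M06-2X/def2-TZVP, plus or minus 0.4 kcal/mol in eight cases of ten; a barrier by itself moves by 2.3 kcal/mol in the median, at least twice as far as a gap (0.2 kcal/mol); how true either level is lies outside these numbers.

This pair's own move of the gap, 0.1 kcal/mol, lies within the 0.4 kcal/mol of eight in ten; and the order stands: the lower barrier is the dimethoxymethyl member's at M06-2X/def2-TZVP and at ωB97M-V/def2-TZVP.

How often such an estimate holds was counted on some computed cases of the class; for further cases it may hold less often.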